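Student: How far is the barrier of a step like this one corrected, and what margin do I keep on a further step of its kind?

Tutor: Let us begin with the drawing, `[H]/[N:7]=[CH:8]/[O:6][CH2:1]C=O>>O=C[CH2:1][NH:7][CH:8]=[O:6]`, and with what sits at the reacting atoms: C1 is a methylene carbon that bears an aldehyde group and O6, C8 bears one hydrogen, and N7 bears one hydrogen. A class here gathers steps in which the same bonds change; in this step a carbon-nitrogen bond forms, a carbon-oxygen bond breaks, a carbon-oxygen single bond becomes a double bond and a carbon-nitrogen double bond becomes a single bond; its fellow members are steps that start from one molecule, from two public data sets, recomputed here. Membership goes by the changing bonds and by which of them share an atom, not by what else the molecule bears; the largest member has 9 non-hydrogen atoms. The reactant is one open chain, with the aldehyde group at one end and N7 at the other, and it holds an imidate unit: C8 is double-bonded to N7 and single-bonded to O6. The chain end reaches the methylene carbon: N7-C1 forms, and O6-C1 breaks. Within the unit, C8-O6 rises to a double bond, and N7-C8 drops to a single bond. At the saddle point the reacting atoms C1, O6, C8 and N7 form a ring of four atoms. The product has a new amide group: N7 bears C1, C8 and one hydrogen, O6 is a carbonyl oxygen on C8 alone, and C1 bears N7 in place of O6. In this class one molecule passes through the saddle point; its barriers here are measured from the minimum at the reactant end of the path, at B3LYP-D3(BJ)/def2-SVP, gas phase, on that level's own geometries and harmonic frequencies. A barrier with zero-point energy is the electronic barrier plus the change in the energy that vibrations retain at absolute zero. With zero-point energy the barrier of this step reads 47.4 kcal/mol, in electronic energy 49.7 kcal/mol: they differ by the correction, -2.3 kcal/mol. The class is counted over 46 steps: their median correction is -2.1 kcal/mol, and four in five of them fall between -3.1 kcal/mol and -1.1 kcal/mol; the step told here lies inside that range. With 2.1 kcal/mol taken off, the electronic barrier met the barrier with zero-point energy within 1.0 kcal/mol in at least four of five counted steps; the same serves for a further step of the class. Here: 49.7 kcal/mol less 2.1 kcal/mol leaves 47.6 kcal/mol, against 47.4 kcal/mol computed: 0.2 kcal/mol apart, inside the margin.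

How often such an estimate holds was counted on some computed cases of the class; for further cases it may hold less often.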